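Five atoms make up the ring in which the bonds change, and the labels in the reaction as drawn pick them out: `C1C[N+:1]([O-:3])=[CH:5]C1.c1cncc(C[C:4]#[CH:6])c1>>c1cncc(C[C:4]2=[CH:6][O:3][N:1]3CCC[C@@H:5]32)c1`. O3, N1 and C5 sit in `[O-:3][N+:1]1=[CH:5]CCC1`, where N1 carries a formal positive charge, O3 carries a formal negative charge, and C5 is double-bonded to N1. C4 and C6 are the two carbons of the triple bond in `[CH:6]#[C:4]Cc1cccnc1`; C6 bears a hydrogen, and C4 carries a methylene group attached to the pyridine ring. Reading across the arrow, C5-C4 forms and O3-C6 forms. C5-N1 drops to a single bond, and C4-C6, a triple bond on the left, stands as a double bond on the right. The new ring holds O3, N1, C5, C4 and C6, and it shares C5-N1 with the five-membered ring already present.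

As drawn, from left to right, this step is a 1,3-dipolar cycloaddition of a nitrone to an alkyne.

Anyone planning this reaction has three questions to settle. How high is the step? In which kind of energy is that height quoted? And from which starting point is it counted?

To begin, unless the sentence names something else, read every energy as electronic energy at ωB97M-V/def2-TZVP on geometries from B3LYP-D3(BJ)/def2-SVP in the gas phase and every barrier as measured from the separated molecules. On that footing the step carries a 12.1 kcal/mol barrier at ωB97M-V/def2-TZVP//B3LYP-D3(BJ)/def2-SVP in the gas phase, in electronic energy, above the separated molecules.

Zero-point energy is the vibrational energy that a molecule holds even at absolute zero. With that term included, the step has a 13.5 kcal/mol barrier at ωB97M-V/def2-TZVP//B3LYP-D3(BJ)/def2-SVP in the gas phase, in electronic energy with zero-point energy, above the separated molecules. Enthalpy comes next, with a 13.0 kcal/mol barrier at ωB97M-V/def2-TZVP//B3LYP-D3(BJ)/def2-SVP in the gas phase, in enthalpy, above the separated molecules. Free energy is the figure a synthetic chemist tends to ask for, and the calculation arrives at a 26.9 kcal/mol barrier at ωB97M-V/def2-TZVP//B3LYP-D3(BJ)/def2-SVP in the gas phase, in free energy (harmonic, 1 atm), above the separated molecules. Handling the low modes after Grimme gives a 27.5 kcal/mol barrier at ωB97M-V/def2-TZVP//B3LYP-D3(BJ)/def2-SVP in the gas phase, in free energy (low modes after Grimme, 1 atm), above the separated molecules. The standard state is the last setting to move: the harmonic treatment comes to a 25.0 kcal/mol barrier at ωB97M-V/def2-TZVP//B3LYP-D3(BJ)/def2-SVP in the gas phase, in free energy (harmonic, 1 M), above the separated molecules, and the Grimme treatment comes to a 25.6 kcal/mol barrier at ωB97M-V/def2-TZVP//B3LYP-D3(BJ)/def2-SVP in the gas phase, in free energy (low modes after Grimme, 1 M), above the separated molecules.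

All of these figures start from the two molecules held apart. The partners also form a complex, and the count can start there instead. From that complex the step shows a 21.1 kcal/mol barrier at ωB97M-V/def2-TZVP//B3LYP-D3(BJ)/def2-SVP in the gas phase, in electronic energy, above the complex of the two partners. The same saddle point, taken from the same complex, also stands at a 24.4 kcal/mol barrier at ωB97M-V/def2-TZVP//B3LYP-D3(BJ)/def2-SVP in the gas phase, in free energy (harmonic, 1 atm), above the complex of the two partners. At the smaller level, counted from the complex of the two partners the barrier in electronic energy at B3LYP-D3(BJ)/def2-SVP in the gas phase is 11.6 kcal/mol higher than counted from the separated molecules. The depth of the complex is no sharp number here: in a double-zeta basis close partners borrow each other's basis functions, and that lowers both the complex and the transition state by a few kcal/mol against the separated molecules.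

Now to where the step leads. The cheaper level finds a reaction energy of -38.7 kcal/mol at B3LYP-D3(BJ)/def2-SVP in the gas phase, in electronic energy, between the minima at the two ends of the path. The main level finds a reaction energy of -41.1 kcal/mol at ωB97M-V/def2-TZVP//B3LYP-D3(BJ)/def2-SVP in the gas phase, in electronic energy, between the minima at the two ends of the path.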